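What happens to the ring atoms, and how high is the climb, when this lactone comes apart in `C[C@:5]1(C2CCC2)[CH2:1][O:4][C:6]1=O>>C[C:5](C1CCC1)=[C:6]=O.[CH2:1]=[O:4]`?

C5 is a ring carbon without hydrogen, drawn as a stereocentre: it bears a methyl group and a cyclobutyl group, and its two ring neighbours are C1 and C6. C1 is a methylene and carries no other substituent; it is bonded to O4, the ring oxygen. O4 joins C1 to C6. C6 is the carbonyl carbon of the lactone, bonded to O4 on one side and to C5 on the other, with its carbonyl oxygen outside the ring. C5 and O4 are not bonded to each other, and neither are C1 and C6. The lactone ring has four atoms. The cyclobutyl substituent is a second four-membered ring, and none of its bonds is among those that change.

Reading the two sides against each other, C5-C1 breaks and O4-C6 breaks. C5-C6 rises to a double bond, and C1-O4 rises to a double bond. The fragment holding C5 and C6 keeps the carbonyl oxygen on C6, so the methyl and cyclobutyl groups stay on C5 and a carbon-carbon double bond comes to stand beside a carbon-oxygen double bond. The other fragment, made of C1 and O4, is formaldehyde.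

As drawn, from left to right, this step is a [2+2] cycloreversion of a beta-lactone to a ketene and a carbonyl compound.

From the structures alone one would expect a step that costs two sigma bonds and builds two pi bonds. It reasoned that one of the new pi bonds would belong to a ketene. The forecaster concluded that the step would be clearly endothermic and that its transition state would sit late. The forecaster expected both breaking bonds to be much stretched at that point. The forecaster thought that the groups on C5 would help a little and put the barrier slightly below that of a bare ring. It reasoned that C5 would stabilise a developing partial negative charge or radical character. The forecaster argued that O4-C6 would be the stronger and more polar of the two breaking bonds and would be the last to go. The forecaster expected C5-C1 to stretch first. That stretch should leave an enolate-like fragment at C5 and C6 and oxocarbenium-like character at C1 and O4. The forecaster concluded that the path would run through a single saddle point in two stages, with the carbon-carbon bond going first and the carbon-oxygen bond then following.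

The path itself comes next. Energies are given in electronic energy at B3LYP-D3(BJ)/def2-SVP in the gas phase, unless something else is named, and a barrier is counted from the minimum at the reactant end of the path. Bond orders are Wiberg bond orders in the IAO basis and charges are IAO charges.

The atoms to watch from the reactant end are the two pairs in the ring whose bonds break, C5 with C1 and O4 with C6. 26% into the stretch of the path in which the bonds change, the electronic energy at B3LYP-D3(BJ)/def2-SVP in the gas phase stands at 29.8 kcal/mol above the minimum at the reactant end of the path; C5-C1 is 1.75 Å long (bond order 0.86), O4-C6 is 1.44 Å long (0.91).

The same two bonds are the thing to inspect again at the top of the climb, along with the energy there. 69% into that stretch the energy stands at 60.9 kcal/mol; C5-C1 is 2.17 Å long (bond order 0.36), O4-C6 is 1.98 Å long (0.30). The point at 69% of that stretch is not the path's end: its energy stands 27.1 kcal/mol above the minimum at the product end of the path. The step has a reaction energy in electronic energy between the minima at the two ends of the path at B3LYP-D3(BJ)/def2-SVP in the gas phase that comes to 33.8 kcal/mol.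

Where along the stretch does the summit stand? The transition state comes at 69% of the stretch of the path in which the bonds change. The blind forecast that the transition state would be late holds: judged by how far the bond changes have come, the transition state is late.

How high is it? The calculation gives a barrier in electronic energy above the minimum at the reactant end of the path at B3LYP-D3(BJ)/def2-SVP in the gas phase that comes to 60.9 kcal/mol. Beside it stands a barrier in electronic energy above the minimum at the reactant end of the path at ωB97M-V/def2-TZVP//B3LYP-D3(BJ)/def2-SVP in the gas phase that comes to 65.2 kcal/mol. The blind forecast of 52.0 kcal/mol for the barrier in electronic energy above the minimum at the reactant end of the path at B3LYP-D3(BJ)/def2-SVP in the gas phase lies 8.9 kcal/mol under the calculated value.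

The midpoints of the two breaking bonds are the next thing to look at. C5-C1 is half changed at 60% of the stretch of the path in which the bonds change. O4-C6 is half changed at 56% of that stretch. On the sequence of these two bonds, the blind forecast that C5-C1 would change before O4-C6 along the path stays open: the calculation does not settle it.

The shape of the whole path remains. The forecast that the path would run in two stages does not hold: along the path the bonds change in one stage.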